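Which groups sit on and next to the reacting atoms in `C[C:1]#[N+:9][CH2-:4].COc1cccc([C:6]#[C:5]C)c1>>COc1cccc([C:6]2=[C:5](C)[CH2:4][N:9]=[C:1]2C)c1`?

As drawn, from left to right, this step is a 1,3-dipolar cycloaddition of a nitrile ylide to an alkyne.

The ylide `[CH2-:4][N+:9]#[C:1]C` has a carbon at each end. C1 carries a methyl group, and C4 is a methylene end with two hydrogens. The formal charges stand on neighbouring atoms: plus on N9, minus on C4. C1 is joined to N9 by a triple bond.

What sits at the other partner's reacting atoms? In the alkyne `C[C:5]#[C:6]c1cccc(OC)c1`, C5 carries a methyl group and C6 a benzene ring. The methoxy group of that ring stands meta to C6. The two alkyne carbons thus differ in what they bear, and the drawing settles which end of the ylide meets which.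

Which bonds are new on the product side? Two bonds form, C1-C6 and C4-C5. The methylene end C4 bonds to the methyl-bearing alkyne carbon, and C1 bonds to the carbon with the benzene ring. No bond breaks as drawn.

What has become of the multiple bonds? C6-C5, a triple bond in the alkyne, drops to a double bond in the product. The triple bond at N9 is drawn as a double bond there.

What is the product? Two molecules have become the single molecule `COc1cccc(C2=C(C)CN=C2C)c1`, which is neutral, with no formal charge left on any atom, and which holds a five-membered ring.

A reaction energy here is the product side's energy less the reactant side's, taken between the separate, relaxed molecules of the two sides; a single level serves throughout, B3LYP-D3(BJ)/def2-SVP in the gas phase, for geometries and harmonic frequencies too; in this class two molecules become one.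

This step's reaction energy: -90.0 kcal/mol in electronic energy, -84.7 kcal/mol with zero-point energy; the correction is +5.3 kcal/mol.

Every vibration keeps some energy even at absolute zero, its zero-point energy; where two molecules join, part of their translation and rotation turns into new vibrations, which add to the product side's zero-point energy.

Over 22,029 computed steps of every class in which two molecules become one (up to 28 non-hydrogen atoms), the corrections centre on a median of +4.5 kcal/mol, with four in five between +3.4 kcal/mol and +5.6 kcal/mol; so a step of no known class is estimated by its electronic reaction energy plus 4.5 kcal/mol, with 1.1 kcal/mol as the margin. That count is mostly of cycloadditions, though, and a whole class of any kind can lie outside its margin.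

Within the class, over 296 counted steps, the correction has its median at +5.7 kcal/mol; +5.4 kcal/mol to +6.4 kcal/mol holds four of five; the step told here stands under that range.

On a further step of the class the estimate of the reaction energy with zero-point energy is its electronic reaction energy plus 5.7 kcal/mol, give or take 0.7 kcal/mol, that range's farthest reach from its median; the two margins come from how far the corrections scatter; the error of the level itself is in neither.

This step by the coarser rule: -85.5 kcal/mol, against -84.7 kcal/mol from the calculation, a gap of 0.8 kcal/mol, inside that rule's margin of 1.1 kcal/mol.

By the class's median, -90.0 kcal/mol plus 5.7 kcal/mol, the estimate for this step is -84.3 kcal/mol: a gap of 0.4 kcal/mol to the computed -84.7 kcal/mol, inside the class's margin of 0.7 kcal/mol; on this step the class's rule is the closer of the two; a step beyond the end of the class's range that lies nearer the median can still lie inside the class's margin, which is that range's longer side.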